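A: Begin with what the forecaster could see: the structures, the bonds that change, the level, the medium and the question put to it. It could see no number from the calculation, neither an energy nor a length.

B: Then let us read the same drawing. What is the step?

A: As drawn, it is `CC(=O)[CH:5](C(C)=O)[CH2:8][S@@:9](C)=[O:7]>>CC(=O)[C:5](C(C)=O)=[CH2:8].C[S:9][OH:7]`.

B: Walk me through the atoms before anything else.

A: C5 carries two acetyl groups and H5. C8 is a methylene joined to C5 and to S9, and S9 bears a methyl group and O7. On the right stand two molecules: one has C5 and C8 joined by a double bond with both acetyl groups still on C5, and the other has a methyl group on S9 and the former H5 on O7. The H5-O7 bond forms, H5-C5 and C8-S9 break, C5-C8 rises to a double bond, and S9-O7 drops to a single bond.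

A: The step drawn here, read from left to right, is a sulfoxide syn elimination.

B: What would someone holding only that drawing reason about the height of the barrier?

A: The forecaster pictured O7 reaching back to H5. The forecaster argued that the two acetyl groups should make H5 acidic and should stabilise the negative character left on C5. It expected conjugation of the new alkene with both carbonyls to add thermodynamic pull.

B: What would weigh against that?

A: The forecaster reasoned that C8 would be a primary carbon and that sulfur would be a poor leaving group. It expected C8-S9 to need considerable stretching. The forecaster concluded that the acetyl groups should lower the barrier and that this stretching should keep a real one in place.

B: What shape of transition state would come out of that reasoning?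

A: The forecaster expected H5-C5 and C8-S9 to be stretched at the transition state and only partly broken. The alkene should be only partly formed there. The forecaster concluded that the transition state should be central, about midway between reactant and product.

B: Now the calculation. What happens to H5-C5 at the saddle point?

A: The optimised structures have H5-C5 measuring 1.12 Å at the reactant end of the path, and then H5-C5 measuring 1.42 Å at the transition state. The forecast of 1.35 Å for H5-C5 was 0.07 Å too short, which counts as a hit.

B: What about C8-S9?

A: Along the computed path we meet C8-S9 measuring 1.87 Å at the reactant end of the path, and then C8-S9 measuring 1.99 Å at the transition state. The forecast of 2.25 Å for C8-S9 was 0.26 Å too long.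

B: Where does the migrating hydrogen stand relative to its new partner?

A: The saddle point has H5-O7 measuring 1.23 Å, set beside H5-O7 measuring 0.98 Å at the product end of the path.

B: Lengths alone leave open how far each bond has come. What can we use for that?

A: Bond orders. Note that by bond order is meant the Wiberg bond order in the IAO basis, by charge the IAO charge, at B3LYP-D3(BJ)/def2-SVP. H5-C5 has covered 57% of the way to its product bond order at the transition state, and H5-O7 has covered 53% of the way to its product bond order. C8-S9 has covered 14% of the way to its product bond order. The three forming and breaking bonds have made 41% of their change in bond order on average.

B: What kind of transition state is that?

A: The blind forecast that the transition state would be central holds: this is a central transition state.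

B: How do the bonds move along the path?

A: Along the path the bonds change in one stage. Along the path H5-C5 and H5-O7 change together, and along the path H5-C5 changes before C8-S9.

B: What does the motion at the saddle point itself involve?

A: The transition state has a single imaginary frequency of 1300i cm-1. Of the stretching of the three forming and breaking bonds in the imaginary mode, H5-C5 makes up 52%, and of the stretching of the three forming and breaking bonds in the imaginary mode, C8-S9 makes up 0%.

B: That leaves the energies. What convention do they follow?

A: One convention covers them: unless something else is named, barriers are counted from the minimum at the reactant end of the path and given in free energy (low modes after Grimme, 1 M), in the gas phase, at ωB97M-V/def2-TZVP//B3LYP-D3(BJ)/def2-SVP.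

B: How do the two ends of the path compare?

A: The computed profile has a reaction energy of 11.6 kcal/mol in free energy (low modes after Grimme, 1 M) between the minima at the two ends of the path at ωB97M-V/def2-TZVP//B3LYP-D3(BJ)/def2-SVP in the gas phase.

B: And the climb to the saddle point?

A: The calculation arrives at a barrier that comes to 15.6 kcal/mol in free energy (low modes after Grimme, 1 M) above the minimum at the reactant end of the path at ωB97M-V/def2-TZVP//B3LYP-D3(BJ)/def2-SVP in the gas phase. The blind forecast of 22.0 kcal/mol for the barrier in free energy (low modes after Grimme, 1 M) above the minimum at the reactant end of the path at ωB97M-V/def2-TZVP//B3LYP-D3(BJ)/def2-SVP in the gas phase was 6.4 kcal/mol too high.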